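In `C=[CH:8]/[CH:9]=[C:1](/N)[NH:5]C>>C=[CH:8][NH:5]C.N[C:1]#[CH:9]`, where N5-C8 has to be made and C9-C8 and N5-C1 have to be broken, what barrier do two kinds of calculation give on one set of geometries, where does this step stand among its class, and what is to be allowed for on a next step of that class?

A class here gathers steps in which the same bonds change; in this step a carbon-nitrogen bond forms, a carbon-carbon bond breaks, a carbon-nitrogen bond breaks and a carbon-carbon double bond becomes a triple bond; its fellow members are steps that start from one molecule, from a public data set, recomputed here. The class takes in which changing bonds share an atom and leaves out all else in a structure; in size the members go up to 10 non-hydrogen atoms.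

The step starts from one molecule and gives two. The reactant is an open-chain diene: a methylene end is double-bonded to C8, C8 is singly bonded to C9, and C9 is double-bonded to C1. C8 and C9 each bear one hydrogen. C1 bears two nitrogens, an amino group and N5, and N5 bears one hydrogen and a methyl group. Along the chain, C1 and C9 lie between N5 and C8, and these two atoms share no bond in the reactant. At the saddle point the reacting atoms N5, C8, C9 and C1 form a ring of four atoms. One product is an enamine, in which the new N5-C8 bond joins the methylamino nitrogen to the vinyl group. The other is an ynamine, in which C1 and C9 share a triple bond, with the amino group on C1 and one hydrogen on C9.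

Geometries from B3LYP-D3(BJ)/def2-SVP; on them electronic energies in the gas phase, barriers from the minimum at the reactant end of the path. At B3LYP-D3(BJ)/def2-SVP this step's barrier is 99.5 kcal/mol, at ωB97M-V/def2-TZVP 96.1 kcal/mol: a move by -3.4 kcal/mol. Among the 56 steps of its class computed alike the median move is +0.5 kcal/mol; between -3.4 kcal/mol and +5.5 kcal/mol lie eight of ten: this step lies at the lower edge of that span. In the median the class hardly moves, by +0.5 kcal/mol: what matters is the allowance; the barrier at ωB97M-V/def2-TZVP of a next step computed alike is estimated by its barrier at B3LYP-D3(BJ)/def2-SVP with the class's median added, give or take 5.0 kcal/mol: the sum lay that near in eight of ten or more of the steps counted. Left as it stands, this step's 99.5 kcal/mol at B3LYP-D3(BJ)/def2-SVP lies 3.4 kcal/mol from its barrier at ωB97M-V/def2-TZVP; adding the median gives 100.0 kcal/mol and leaves 3.9 kcal/mol: within the allowance; on this step the median added makes the miss larger, not smaller. The 56 steps counted include this step.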